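In `C1CC1[NH2+:6][BH3-:9].C/[N:7]=[CH:3]/c1ccco1>>C1CC1[NH:6][BH2:9].C[NH:7][CH2:3]c1ccco1`, N6 carries a cyclopropyl ring, H6 and a further hydrogen, and it is bonded to B9, which carries H9 and two further hydrogens. N6 has a formal positive charge and B9 a formal negative one. In the other molecule, N7 carries a methyl group and is double-bonded to C3, and C3 carries a furan ring and one hydrogen. As drawn, from left to right, this step is a transfer of two hydrogens from an amine borane to an imine. Partner A is `[BH3-:9][NH2+:6]C1CC1`, which bears N6, H9, H6 and B9, and partner B is `C/[N:7]=[CH:3]/c1ccco1`, which bears C3 and N7. Two bonds form, H6-N7 and H9-C3, and two break, H6-N6 and B9-H9. C3-N7 drops to a single bond. On the product side N6 and B9 remain bonded, N7 bears the former H6, and C3 bears the former H9.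

The forecaster pictured the hydride moving from boron to the electrophilic C3 while the proton moved to N7. The forecaster reasoned that polarity should govern the order of events. It expected B9-H9 to be clearly stretched at the transition state, and it expected H6-N6 to be only mildly stretched. The forecaster reasoned that the positively charged N6 should hold H6 tightly (a mistake, since positive charge on nitrogen makes an N-H more acidic) and that the still poorly basic N7 should pull on H6 weakly. It concluded that B9-H9 should be further along than H6-N6 at the transition state. The forecaster judged that the height of the barrier would depend on how tightly the atoms would have to be organised in the cyclic arrangement.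

What does the calculation find at the saddle point? The path runs in one stage. The optimised saddle point has 1.20 Å for H6-N7 and 1.74 Å for H9-C3 and 1.39 Å for H6-N6 and 1.33 Å for B9-H9 at the transition state. The two breaking bonds start out with H6-N6 at 1.04 Å at the reactant end of the path and B9-H9 at 1.23 Å. The two forming bonds end with H6-N7 at 1.02 Å at the product end of the path and H9-C3 at 1.11 Å. Turning to H6-N6: the blind forecast of 1.10 Å for H6-N6 at the transition state was 0.29 Å too short. The forecast of 1.40 Å for B9-H9 was 0.07 Å too long, which counts as a hit.

Charges are IAO charges and bond orders are Wiberg bond orders in the IAO basis, at B3LYP-D3(BJ)/def2-SVP. In these terms, H6-N6 has made 55% of its change in bond order at the transition state, and H6-N7 has made 54% of its change in bond order. B9-H9 has made 29% of its change in bond order, and H9-C3 has made 24% of its change in bond order. The blind forecast that B9-H9 would be further along than H6-N6 at the transition state does not hold: H6-N6 is further along than B9-H9 at the transition state. H6-N6 and H6-N7 are about equally far along at the transition state. Alongside these four, the saddle point has C3-N7 with a bond order of 1.45 at the transition state and B9-N6 with a bond order of 0.94. The four forming and breaking bonds have made 40% of their change in bond order on average, and the transition state is central. The four bonds show a synchronicity of 0.77 at the transition state. The motion across the saddle point comes with a single imaginary frequency of 1070i cm-1. Which bonds carry that motion? Of the stretching of the four forming and breaking bonds in the imaginary mode, H6-N6 makes up 49%, and of the stretching of the four forming and breaking bonds in the imaginary mode, H6-N7 makes up 33%.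

How high is the climb? What follows is free energy (harmonic, 1 M) at ωB97M-V/def2-TZVP on geometries from B3LYP-D3(BJ)/def2-SVP in the gas phase, with each barrier counted from the complex of the two partners, wherever nothing else is named. Across the saddle point the calculation gives a 25.7 kcal/mol barrier in free energy (harmonic, 1 M) above the complex of the two partners at ωB97M-V/def2-TZVP//B3LYP-D3(BJ)/def2-SVP in the gas phase. The blind forecast of 24.0 kcal/mol for the barrier in free energy (harmonic, 1 M) above the complex of the two partners at ωB97M-V/def2-TZVP//B3LYP-D3(BJ)/def2-SVP in the gas phase was 1.7 kcal/mol too low, which counts as a hit.

What does it cost to bend each partner into shape? The electronic distortion energy of partner A at B3LYP-D3(BJ)/def2-SVP in the gas phase, 43.0 kcal/mol, is larger than that of partner B, 8.4 kcal/mol. The 43.0 kcal/mol of electronic energy to distort partner A, the 8.4 kcal/mol of electronic energy to distort partner B and the electronic interaction energy of -42.8 kcal/mol between them add up to the barrier of 8.6 kcal/mol in electronic energy above the separated molecules at B3LYP-D3(BJ)/def2-SVP in the gas phase.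

Where does the step end? The path closes with a reaction energy that comes to -18.6 kcal/mol in free energy (harmonic, 1 M) between the minima at the two ends of the path at ωB97M-V/def2-TZVP//B3LYP-D3(BJ)/def2-SVP in the gas phase.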